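Start with the groups that sit next to the metal, and read them off the step itself: `[Pd+:1]<-1(<-[P:4](C(C)C)(C(C)C)CC[P:5]1(C(C)C)C(C)C)[CH2:6][CH2:3]c1nc(OC)c(NS(c2ccccc2)(=O)=O)nc1>>[PdH+:1]<-1<-2(<-[CH2:6]=[CH:3]2c2cnc(NS(=O)(c3ccccc3)=O)c(n2)OC)<-[P:4](C(C)C)(CC[P:5]1(C(C)C)C(C)C)C(C)C`. In the starting complex Pd1 holds bis(diisopropylphosphino)ethane. Beside those phosphorus atoms sits C6, a methylene carbon bonded to C3, and C3 carries H3 and a pyrazine ring with a methoxy group and a phenylsulfonylamino group. What else reaches Pd1? It is not drawn, but at the start H3 and C3 are already held by Pd1, an agostic contact. And what is the step? What happens here is the loss of a beta hydrogen from a cationic palladium alkyl to the metal. In the drawing Pd1-H3 forms while C3-H3 breaks; C3 joins Pd1 as part of the bound alkene. The whole is a singly charged cation, taken without a counterion. What stands behind the figures? The source of both geometries and energies is a neural network potential, OrbMol v2.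

The forecaster was given a note on the starting form, the drawing and the kind of step, and no number. It reasoned that an electron-poor cationic palladium already leaning on a stretched C3-H3 bond left only a short motion, and it looked for a small barrier. It judged that C3, benzylic to the electron-poor pyrazine ring, held H3 somewhat weakly and that the growing alkene could conjugate with the ring, while the methoxy and sulfonamide groups sat too far off to matter much. Against this it weighed the hydride forced opposite P4, the slight turn the alkene needed and the isopropyl groups crowding the alkene and its ring. It recalled that palladium alkene hydrides of this sort sit a little above their agostic alkyl isomers, with a modest bond to hydride and weak back-donation, and it called the step slightly uphill. It placed the saddle late, near the product in energy, with Pd1-H3 almost formed, just above a normal hydride length, and C3-H3 substantially broken.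

Keep those reasons in mind as you turn to the calculation. OrbMol v2 was fitted to ωB97M-V/def2-TZVPD, and a small network taught at this level on similar steps corrected the electronic energies. How tall was the climb, then? The scale is gas-phase electronic energy, from the starting form, where nothing else is named. The step crosses a 4.2 kcal/mol barrier in electronic energy. The path was followed from one starting conformer. On the barrier in electronic energy the forecaster named 5.5 kcal/mol, which is 1.3 kcal/mol too high. And the finish? Counted from the start, the final form is 1.4 kcal/mol higher in electronic energy. The guess of 3.0 kcal/mol for the end minus the start in electronic energy came out 1.6 kcal/mol too high. Thermal terms come from the uncorrected potential. Add those terms and you get a free energy barrier of 3.4 kcal/mol at 298 K and one atmosphere (Grimme's treatment of low modes); the free energy of the step at 298 K comes to 0.6 kcal/mol. The electronic energies hold no zero-point energy, while a hydrogen moves in this step. One barrier of the step, forward or back, lies near the method's error.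

Follow the hydrogen first, the atom that changes partners. What did its old bond do? C3-H3 is 1.21 Å at the outset and 1.68 Å at the top. The guess for C3-H3 in the transition structure, 1.50 Å, was 0.18 Å too short. And its new bond? Pd1-H3 runs from 1.59 Å at the top to 1.57 Å at the finish. The forecast of 1.62 Å for Pd1-H3 in the transition structure came out 0.03 Å too long. How do the other contacts move? At the outset Pd1-C3 is 2.31 Å, at the top 2.28 Å, and Pd1-C6 goes from 2.04 Å through 2.15 Å at the top to 2.29 Å. At the outset C6-C3 is 1.49 Å, at the top 1.41 Å, at the finish 1.36 Å. At the outset Pd1-P4 is 2.27 Å, at the top 2.33 Å, at the finish 2.37 Å, while Pd1-P5 moves from 2.34 Å at the outset to 2.28 Å at the top and to 2.24 Å at the finish. At the top the angle P5-Pd1-H3 is 89°, at the finish 76°. On Pd1, C6 lies opposite P5 at the start and the former H3 opposite P4 at the end; forms with the ligands rearranged were not examined.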